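The forecaster had the drawn structures, the list of bonds that change, and the method and medium to be used. It had no energy, no distance and no bond order from the calculation itself.

The starting material is `[H]/N=C/C(C)=C\N` and the product is `CC(=C=N)CN`; with labels on the reacting atoms the step reads `[H]/N=[CH:5]/[C:1](C)=[CH:4]\N>>C[C:1]([CH2:4]N)=[C:5]=N`. H5 sits on C5, the carbon that is doubly bonded to nitrogen. C5 is joined to C1, which carries the methyl group, and C1 is doubly bonded to C4, the carbon that bears the amino group. In the step C5-H5 breaks and C4-H5 forms. As drawn, C1-C4 drops to a single bond and C1-C5 rises to a double bond. C5 then holds two double bonds, one to nitrogen and one to C1. H5, C5, C1 and C4 are the reacting atoms, and they make a ring of four at the saddle point.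

The forecaster reasoned that a hydrogen crossing from one end of a three-carbon chain to the other would have to pass through a tight four-centre arrangement. It expected both partial bonds to H5 to be stretched there. It thought the two nitrogen groups might ease the passage a little, but it judged that the geometric demand should still decide the height of the barrier. The forecaster argued that the product would give up the conjugation of the starting material and should therefore lie above it in energy. From that it inferred that the saddle point should look like the product, and that C4-H5 should be the shorter of the two partial bonds.

Now the geometry. H5 starts from a C5-H5 distance of 1.11 Å at the reactant end of the path. At the top of the path the optimised structure has a C4-H5 distance of 1.58 Å at the transition state. On this forming bond, the forecast of 1.40 Å for C4-H5 is 0.18 Å shorter than the calculated value. The bond being given up shows a C5-H5 distance of 1.35 Å. The forecast of 1.50 Å for C5-H5 is 0.15 Å longer than the calculated value and counts as a hit. But the guess that C4-H5 would be the shorter of the two partial bonds does not hold: it is the longer one.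

How far have the two bonds to H5 come at that point? A word on the measures: the bond orders are of Wiberg's kind, in the IAO basis and the charges are IAO charges, at B3LYP-D3(BJ)/def2-SVP. By that count C5-H5 has made 44% of its change in bond order at the transition state, and C4-H5 has made 38% of its change in bond order. The carbon chain has C1-C5 with a bond order of 1.52 and C1-C4 with a bond order of 1.08. Along the whole path, along the path C5-H5 and C4-H5 change together. As to where the saddle point lies, the blind forecast that the transition state would be late does not hold: this is a central transition state.

That leaves the energies, and their convention comes before them: what follows is electronic energy at M06-2X/def2-TZVP on geometries from B3LYP-D3(BJ)/def2-SVP in the gas phase wherever nothing else is named, with each barrier counted from the minimum at the reactant end of the path. Between the two ends the calculation finds a reaction energy of 13.6 kcal/mol in electronic energy between the minima at the two ends of the path at M06-2X/def2-TZVP//B3LYP-D3(BJ)/def2-SVP in the gas phase. The geometry method itself yields a barrier of 75.9 kcal/mol in electronic energy above the minimum at the reactant end of the path at B3LYP-D3(BJ)/def2-SVP in the gas phase. A second single-point method returns a barrier of 79.5 kcal/mol in electronic energy above the minimum at the reactant end of the path at ωB97M-V/def2-TZVP//B3LYP-D3(BJ)/def2-SVP in the gas phase. The climb to the four-membered saddle point comes out as a barrier of 80.1 kcal/mol in electronic energy above the minimum at the reactant end of the path at M06-2X/def2-TZVP//B3LYP-D3(BJ)/def2-SVP in the gas phase. For this height, the blind forecast of 62.0 kcal/mol for the barrier in electronic energy above the minimum at the reactant end of the path at M06-2X/def2-TZVP//B3LYP-D3(BJ)/def2-SVP in the gas phase lies 18.1 kcal/mol under the calculated value.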